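Start with the drawing and look at what sits on the reacting atoms: `O=[N+]([O-])c1cccc([N+:4]#[C-:10])c1.C[c:11]1[n:1][n:7][c:6](C)[n:2][n:3]1>>C[C@:11]12/[C:10](=[N:4]\c3cccc([N+](=O)[O-])c3)[C@:6](C)([N:7]=[N:1]1)[N:2]=[N:3]2`. C6 and C11 each carry a methyl group, and they face each other across the ring. That ring is six-membered, with four nitrogen atoms. C10 is the terminal carbon of the isocyanide and is bound to N4 alone. N4 stands on a benzene ring, and a nitro group sits meta to it.

Which bonds must change? C10-C11 forms and C10-C6 forms, so C10 ends up as a bridge between the two ring carbons. N3-N2 and N7-N1 each rise to a double bond. In the product, C10-N4 is drawn as a double bond.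

The step drawn here, read from left to right, is a [4+1] cycloaddition of an isocyanide to a 1,2,4,5-tetrazine.

What would you expect from the structures alone? The forecaster pictured C10 as a nucleophile toward the tetrazine. It reasoned that the meta nitro group would blunt that nucleophilicity. It also reasoned that the two methyl groups would make the tetrazine a poorer electron acceptor, and that both effects should push the barrier upward. For the energy of the whole step, the forecaster argued that two new carbon-carbon bonds should pay well. It expected the lost ring stabilisation and the cost of the bridged skeleton to stand against that gain. The adduct should then end moderately below the separated molecules.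

So how high is the climb? What follows is electronic energy at ωB97M-V/def2-TZVP on geometries from B3LYP-D3(BJ)/def2-SVP in the gas phase wherever nothing else is named, with each barrier counted from the separated molecules. The calculation gives a barrier of 18.3 kcal/mol in electronic energy above the separated molecules at ωB97M-V/def2-TZVP//B3LYP-D3(BJ)/def2-SVP in the gas phase. On the height of the climb, the blind forecast of 24.0 kcal/mol for the barrier in electronic energy above the separated molecules at ωB97M-V/def2-TZVP//B3LYP-D3(BJ)/def2-SVP in the gas phase lies 5.7 kcal/mol over the calculated value.

From where do you count, though? The two partners also form a complex, and that gives you a second zero. Counted from that complex, the same saddle point has a barrier of 24.1 kcal/mol in electronic energy above the complex of the two partners at ωB97M-V/def2-TZVP//B3LYP-D3(BJ)/def2-SVP in the gas phase.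

Now go to the level on which the geometries were optimised. Counted from the complex of the two partners the barrier in electronic energy at B3LYP-D3(BJ)/def2-SVP in the gas phase is 8.6 kcal/mol higher than counted from the separated molecules. The depth of the complex is no sharp number here: in a double-zeta basis close partners borrow each other's basis functions, and that lowers both the complex and the transition state by a few kcal/mol against the separated molecules.

Return to the separated molecules as your zero, and vary the level. Keeping the structures of the saddle point and of the minima on both sides as B3LYP-D3(BJ)/def2-SVP gave them, the barrier in electronic energy above the separated molecules in the gas phase is 14.2 kcal/mol at B3LYP-D3(BJ)/def2-SVP, 13.4 kcal/mol at B3LYP-D3(BJ)/6-31G(d), 18.4 kcal/mol at M06-2X/def2-TZVP, 17.3 kcal/mol at ωB97X-D/6-311+G(d,p) and 18.3 kcal/mol at ωB97M-V/def2-TZVP.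

What does each change do? In electronic energy in the gas phase, the change from B3LYP-D3(BJ)/def2-SVP to M06-2X/def2-TZVP//B3LYP-D3(BJ)/def2-SVP raises the barrier, counted from the separated molecules, by 4.2 kcal/mol. Next, in electronic energy in the gas phase, the change from B3LYP-D3(BJ)/def2-SVP to ωB97X-D/6-311+G(d,p)//B3LYP-D3(BJ)/def2-SVP raises the barrier, counted from the separated molecules, by 3.1 kcal/mol. Finally, in electronic energy in the gas phase, the change from B3LYP-D3(BJ)/def2-SVP to B3LYP-D3(BJ)/6-31G(d)//B3LYP-D3(BJ)/def2-SVP moves the barrier, counted from the separated molecules, by 0.8 kcal/mol, which counts as about the same.

And where does the step lead? The step has a reaction energy in electronic energy between the separate, relaxed molecules of the two sides at ωB97M-V/def2-TZVP//B3LYP-D3(BJ)/def2-SVP in the gas phase that comes to -10.3 kcal/mol. The blind forecast of -12.0 kcal/mol for the reaction energy in electronic energy between the separate, relaxed molecules of the two sides at ωB97M-V/def2-TZVP//B3LYP-D3(BJ)/def2-SVP in the gas phase lies 1.7 kcal/mol under the calculated value and counts as a hit. The path has a reaction energy in electronic energy between the minima at the two ends of the path at ωB97M-V/def2-TZVP//B3LYP-D3(BJ)/def2-SVP in the gas phase that comes to -4.3 kcal/mol. It also has a reaction energy in electronic energy between the minima at the two ends of the path at B3LYP-D3(BJ)/def2-SVP in the gas phase that comes to 0.0 kcal/mol.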